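`C1CC1[C:2]([CH:9]=[CH2:5])=[CH2:7].O=C[C:8](Cl)=[CH2:1]`

Student: If a paper quotes one barrier for this cycloaddition, how far does that number depend on the level named beside it?

Tutor: Begin with the ring of six reacting atoms at the saddle point: C5, C9, C2, C7, C8 and C1. Four of them come from the diene `C1CC1[C:2]([CH:9]=[CH2:5])=[CH2:7]`, where C2 carries the cyclopropyl group and the chain runs C5, C9, C2, C7. The other two, C8 and C1, come from `O=C[C:8](Cl)=[CH2:1]`; C8 bears both the chlorine and the aldehyde group, and C1 is its methylene end. In the arrangement studied here the diene is s-cis and the approach is endo. Read the drawn structures across the arrow. C5-C1 forms and C7-C8 forms. C5-C9 drops to a single bond, C2-C7 drops to a single bond, and so does C1-C8. C9-C2 rises to a double bond. The result is `O=C[C@@:8]1(Cl)[CH2:1][CH2:5][CH:9]=[C:2](C2CC2)[CH2:7]1`, a cyclohexene in which the cyclopropyl group stands on the new double bond and C8 has become a stereocentre.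

None of that tells us an energy, and an energy always belongs to a level. The convention comes before any number: what follows is electronic energy at B3LYP-D3(BJ)/def2-SVP in the gas phase wherever nothing else is named, with each barrier counted from the separated molecules. That level is also the one at which the saddle point and the minima on both sides were optimised; the other two levels are single points on those structures.

Now the questions. How high is the barrier at the geometry's own level? What do the two other levels make of the same set of structures? And what becomes of the reaction energy?

On the barrier, all three can stand side by side: keeping the structures of the saddle point and of the minima on both sides as B3LYP-D3(BJ)/def2-SVP gave them, the barrier in electronic energy above the separated molecules in the gas phase is 6.7 kcal/mol at B3LYP-D3(BJ)/def2-SVP, 7.7 kcal/mol at PBE0-D3(BJ)/def2-TZVP and 14.9 kcal/mol at ωB97X-D/def2-TZVP.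

For the energy of the whole step, the geometry's own level yields a reaction energy of -49.3 kcal/mol in electronic energy between the separate, relaxed molecules of the two sides at B3LYP-D3(BJ)/def2-SVP in the gas phase. Next in line, the calculation finds a reaction energy of -52.6 kcal/mol in electronic energy between the separate, relaxed molecules of the two sides at PBE0-D3(BJ)/def2-TZVP//B3LYP-D3(BJ)/def2-SVP in the gas phase. The third level returns a reaction energy of -48.6 kcal/mol in electronic energy between the separate, relaxed molecules of the two sides at ωB97X-D/def2-TZVP//B3LYP-D3(BJ)/def2-SVP in the gas phase.

What remains is the size of the shift in the barrier for that third level: set against B3LYP-D3(BJ)/def2-SVP, ωB97X-D/def2-TZVP//B3LYP-D3(BJ)/def2-SVP raises the barrier, counted from the separated molecules, by 8.2 kcal/mol, both in electronic energy in the gas phase.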